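What is "the barrier" of the step `Fc1ccccc1[C:8]#[N+:2][S-:9].CS[CH:3]=[CH2:5]>>CS[C@@H:3]1[C:8](c2ccccc2F)=[N:2][S:9][CH2:5]1`, given that one saddle point can be quoted as several different numbers, all correct?

C8-C3 and S9-C5 are the two bonds that must form. C8-N2 drops to a double bond, and C3-C5 drops to a single bond. C8, N2 and S9 come from one molecule, while C3 and C5 come from the other. The product `CS[C@H:3]1[CH2:5][S:9][N:2]=[C:8]1c1ccccc1F` holds a five-membered ring. That ring runs through C3, C8, N2, S9 and C5. The fluorophenyl ring stays on C8 and the methylthio group stays on C3. On the left, N2 bears a formal positive charge and S9 a formal negative one; on the right, both atoms are neutral. As drawn, from left to right, this step is a 1,3-dipolar cycloaddition of a nitrile sulfide to an alkene.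

How high does the saddle point stand above the two molecules? How far does that figure move from one kind of energy to the next? And where does the step end?

For the answer, what follows is electronic energy at ωB97M-V/def2-TZVP on geometries from B3LYP-D3(BJ)/def2-SVP in the gas phase wherever nothing else is named, with each barrier counted from the separated molecules. The calculation starts from a barrier of 10.9 kcal/mol in electronic energy above the separated molecules at ωB97M-V/def2-TZVP//B3LYP-D3(BJ)/def2-SVP in the gas phase. Next comes a barrier of 11.8 kcal/mol in electronic energy with zero-point energy above the separated molecules at ωB97M-V/def2-TZVP//B3LYP-D3(BJ)/def2-SVP in the gas phase. Enthalpy is the following kind, with a barrier of 11.3 kcal/mol in enthalpy above the separated molecules at ωB97M-V/def2-TZVP//B3LYP-D3(BJ)/def2-SVP in the gas phase.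

The free energy of activation is the difference in Gibbs free energy between the saddle point and the separated molecules in their standard state. The harmonic treatment gives a barrier of 24.8 kcal/mol in free energy (harmonic, 1 atm) above the separated molecules at ωB97M-V/def2-TZVP//B3LYP-D3(BJ)/def2-SVP in the gas phase. Going from electronic energy to free energy (harmonic, 1 atm) at B3LYP-D3(BJ)/def2-SVP in the gas phase raises the barrier, counted from the separated molecules, by 13.9 kcal/mol.

What becomes of the figure once the low modes are treated differently? The answer is a barrier of 25.4 kcal/mol in free energy (low modes after Grimme, 1 atm) above the separated molecules at ωB97M-V/def2-TZVP//B3LYP-D3(BJ)/def2-SVP in the gas phase. The standard state is the last choice on this path. With the harmonic treatment, it leads to a barrier of 22.9 kcal/mol in free energy (harmonic, 1 M) above the separated molecules at ωB97M-V/def2-TZVP//B3LYP-D3(BJ)/def2-SVP in the gas phase. With both choices made, the saddle point stands at a barrier of 23.5 kcal/mol in free energy (low modes after Grimme, 1 M) above the separated molecules at ωB97M-V/def2-TZVP//B3LYP-D3(BJ)/def2-SVP in the gas phase.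

And where does the step lead? The path shows a -41.0 kcal/mol reaction energy in electronic energy between the minima at the two ends of the path at ωB97M-V/def2-TZVP//B3LYP-D3(BJ)/def2-SVP in the gas phase. The step has a -31.7 kcal/mol reaction energy in electronic energy between the minima at the two ends of the path at B3LYP-D3(BJ)/def2-SVP in the gas phase.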